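A: Read the drawing before anything else: `COC(=O)O[C:1](=[CH2:2])[CH2:8][O:9][C:3]#[N:5]`. The methoxycarbonyloxy group sits on C1, and C1 is bonded to both allyl ends, C2 and C8. O9 sits on C8 and carries the cyano group.

B: And the other member?

A: In `[CH2:2]=[C:1]([CH2:8][O:9][C:3]#[N:5])Oc1ccccc1` a phenoxy group takes that place on C1, and the rest of the molecule is unchanged.

B: What has to happen to these atoms?

A: The drawn step is `COC(=O)O[C:1](=[CH2:2])[CH2:8][O:9][C:3]#[N:5]>>COC(=O)O[C:1]([CH2:2][N:5]=[C:3]=[O:9])=[CH2:8]`. N5-C2 forms and O9-C8 breaks, while C1-C2 drops to a single bond, C8-C1 rises to a double bond, C3-N5 drops to a double bond and C3-O9 rises to a double bond. The reacting atoms form a ring of six atoms at the transition state. Neither N5-C2 nor O9-C8 touches C1, so the varied group stands next to C2 and C8, the atoms that change partners.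

B: What would one expect from the structures alone?

A: The forecaster reasoned that the allyl part would carry some positive character at the transition state. It reasoned that an oxygen lone pair on C1 could feed into that part and stabilise the transition state, but that premise is mistaken: an allyl cation's empty orbital has a node at the middle carbon, here C1, so the lone pair cannot delocalise the charge. The forecaster judged that the carbonate oxygen would be a weak donor with its lone pair tied up by the adjacent carbonyl group. The forecaster thought that the phenoxy oxygen would be the stronger donor toward C1. The forecaster expected the phenoxy member to have the lower barrier, and it guessed at the size of the gap.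

B: Begin with the barriers.

A: Read every energy as electronic energy at ωB97M-V/def2-TZVP on geometries from B3LYP-D3(BJ)/def2-SVP in the gas phase unless the sentence names something else, and every barrier as measured from the reactant at its lowest located minimum. The blind forecast that the phenoxy member would have the lower barrier does not hold: the barrier in electronic energy above the reactant at its lowest located minimum at ωB97M-V/def2-TZVP//B3LYP-D3(BJ)/def2-SVP in the gas phase for the phenoxy member, 23.4 kcal/mol, is higher than that for the methoxycarbonyloxy member, 22.0 kcal/mol.

B: What of the size of the gap between them?

A: The blind forecast of 1.5 kcal/mol for the gap by which the phenoxy member would lie below the other, both barriers taken in electronic energy above the reactant at its lowest located minimum at ωB97M-V/def2-TZVP//B3LYP-D3(BJ)/def2-SVP in the gas phase, came out 2.9 kcal/mol too large. The barrier in electronic energy above the reactant at its lowest located minimum at ωB97M-V/def2-TZVP//B3LYP-D3(BJ)/def2-SVP in the gas phase of the phenoxy member lies 1.4 kcal/mol above that of the methoxycarbonyloxy member.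

B: Turn to the transition states and take O9-C8, the bond that breaks.

A: O9-C8 at the transition state of the methoxycarbonyloxy member, 2.02 Å, is shorter than that bond at the transition state of the phenoxy member, 2.06 Å.

B: Now N5-C2, the new bond.

A: N5-C2 at the transition state of the methoxycarbonyloxy member, 2.38 Å, is shorter than that bond at the transition state of the phenoxy member, 2.42 Å.

B: How far has each of the two bonds come?

A: By bond order is meant the Wiberg bond order in the IAO basis, at B3LYP-D3(BJ)/def2-SVP. O9-C8 is further along than N5-C2 at the transition state of the methoxycarbonyloxy member. At the transition state of the phenoxy member, N5-C2 is less advanced than O9-C8. The two members are about the same in the mean share of their change in bond order that the two forming and breaking bonds have made and the synchronicity, all at the transition state.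

B: Where does the step end for the two products?

A: The reaction energy in electronic energy between the reactant and the product, each at its lowest located minimum at ωB97M-V/def2-TZVP//B3LYP-D3(BJ)/def2-SVP in the gas phase for the methoxycarbonyloxy member, -27.6 kcal/mol, and that for the phenoxy member, -27.7 kcal/mol, are about the same.

B: Last, what of the barriers at the level that supplied the geometries?

A: The barrier in electronic energy above the reactant at its lowest located minimum at B3LYP-D3(BJ)/def2-SVP in the gas phase for the methoxycarbonyloxy member, 18.9 kcal/mol, and that for the phenoxy member, 18.3 kcal/mol, are about the same.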